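In `C[CH:4]=[C:3]=O.COC(=O)OC[CH:8]=[O:6]>>COC(=O)OC[C@@H:8]1[C@H:4](C)[C:3](=O)[O:6]1`, C4 carries a methyl group and a hydrogen atom, and its neighbour C3 carries a doubly bonded oxygen atom that bears no label. On the other partner, C8 carries a hydrogen atom and a methylene group, and O6 is doubly bonded to C8. The methylene carbon next to C8 is bonded to an oxygen atom of a carbonate group, whose central carbon bears a doubly bonded oxygen atom and a methoxy group. The step drawn here, read from left to right, is a [2+2] cycloaddition of a ketene with a carbonyl compound to a beta-lactone.

The ketene `C[CH:4]=[C:3]=O` is methylketene: C3 stands between two double bonds, one to C4 and one to its unlabelled oxygen atom. The carbonyl compound `COC(=O)OC[CH:8]=[O:6]` is an aldehyde, with C8 as the aldehyde carbon and O6 as the aldehyde oxygen, and its carbonate group is attached through the methylene carbon. Two new bonds link the partners. C4-C8 forms between the methyl-bearing carbon of the ketene and the aldehyde carbon. C3-O6 forms between the central carbon of the ketene and the aldehyde oxygen. C4-C3 drops to a single bond, and C8-O6 drops to a single bond as well. Read around the product, O6 is bonded to C3, C3 to C4, C4 to C8, and C8 back to O6.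

The beta-lactone `COC(=O)OC[C@H:8]1[O:6][C:3](=O)[C@H:4]1C` is drawn with a four-membered ring of one oxygen atom and three carbon atoms. In it, C3 keeps its doubly bonded oxygen atom and now also has a single bond to O6, which makes up the lactone group. C4 still carries its methyl group and its hydrogen atom, and C8 still carries its hydrogen atom and the methylene group with the carbonate. Each of C4 and C8 now has four different substituents, and the product is drawn with a defined configuration at both. The methoxy group and the carbonate group pass through the step as they stood in the aldehyde.

At B3LYP-D3(BJ)/def2-SVP in the gas phase: electronic energies, counted from the complex of the two partners; a bond's progress is the share made of its change in Wiberg bond order between the path's two ends. 24.5 kcal/mol up to the saddle point, -28.0 kcal/mol from end to end of the path. The saddle point has C4-C8 at 2.19 Å (bond order 0.36) and C3-O6 at 1.90 Å (bond order 0.35). The 342 steps of its class, computed alike, have a median of 34% for how far the two forming bonds have come at the saddle point, and eight of ten lie between 29% and 41%; here it is 35% on the mean: this step lies inside that span. Cut in two at their median reaction energy, -30.7 kcal/mol, these steps part so: the more downhill half has its saddle points at a median of 32%, the other half at 36%: 4 points apart, the more downhill half the less far along, but step by step the tie is weak (a correlation of +0.33 between reaction energy and progress; under +0.50): in this class the two halves do not part clearly; this step is of the less downhill half. Three classes computed alike, in the order of their median reaction energies, each with that median and with the median of how far the bonds have come at its saddle points: a 1,3-dipolar cycloaddition of a nitrile ylide to an alkyne, 46 steps: -91.5 kcal/mol, 16%; this step's class, 342 steps: -30.7 kcal/mol, 34%; a Diels-Alder reaction of an azine with an alkene, 210 steps: -7.0 kcal/mol, 42%. On a next step of this step's class allow for 7 points to either side of the class's median: eight of ten or more of its steps lie within that. At the more reliable ωB97M-V/def2-TZVP the median reaction energy for the Diels-Alder reaction of an azine with an alkene would be about -13 kcal/mol in place of -7.0 kcal/mol.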